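On seeing `N#CC[N:3]=[N+:8]=[N-:7].C/[CH:6]=[CH:9]\C1CCC1>>C[C@@H:6]1[N:7]=[N:8][N:3](CC#N)[C@@H:9]1C1CCC1`, the forecaster judged the alkene to be plain and its frontier orbitals to be poorly matched to the azide. The step drawn here, read from left to right, is a 1,3-dipolar cycloaddition of an azide to an alkene. Partner A is `N#CC[N:3]=[N+:8]=[N-:7]`, which bears N3, N7 and N8, and partner B is `C/[CH:6]=[CH:9]\C1CCC1`, which bears C6 and C9. In the drawing N7 is the terminal nitrogen of the azide, N8 is the central one, and N3 carries the cyanomethyl group. C9 carries the cyclobutyl ring and C6 carries a methyl group. Two bonds must form, N3-C9 and N7-C6, while N3-N8 drops to a single bond and C9-C6 drops to a single bond. The product holds a five-membered ring of three nitrogens and two carbons.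

The forecaster expected the cyano group to lower the azide's empty orbital a little and to help modestly. It also expected a cost from the two substituted carbons of the alkene, which would have to pyramidalize. The forecaster concluded that the barrier above the reactant complex should be set by the poor orbital match and the pyramidalization, with that small help against them. For the geometry, the forecaster expected the two new contacts to differ. It reasoned that N7 is the end of the azide that bonds most readily and that C6 carries only a methyl group, so N7-C6 should be the shorter contact. N3-C9, joining the substituted nitrogen to the carbon with the cyclobutyl ring, should be the longer one. The forecaster pictured both contacts still long, with the carbons already pyramidalizing and the azide bending. It concluded that the transition state should be central, roughly midway between the separated partners and the product.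

In the calculation, the path has a single stage, and its saddle point carries a single imaginary frequency of 339i cm-1. Now to the energies. Energies are given in electronic energy at ωB97M-V/def2-TZVP//B3LYP-D3(BJ)/def2-SVP in the gas phase and a barrier is counted from the complex of the two partners, unless something else is named. A first figure for the climb is a 9.8 kcal/mol barrier at B3LYP-D3(BJ)/def2-SVP in the gas phase, in electronic energy, above the separated molecules. The step then faces a 21.6 kcal/mol barrier at ωB97M-V/def2-TZVP//B3LYP-D3(BJ)/def2-SVP in the gas phase, in electronic energy, above the complex of the two partners. The blind forecast of 23.0 kcal/mol for the barrier in electronic energy above the complex of the two partners at ωB97M-V/def2-TZVP//B3LYP-D3(BJ)/def2-SVP in the gas phase turned out 1.4 kcal/mol too high, which counts as a hit. Across the whole step the calculation has a -29.4 kcal/mol reaction energy at ωB97M-V/def2-TZVP//B3LYP-D3(BJ)/def2-SVP in the gas phase, in electronic energy, between the minima at the two ends of the path.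

Reaching the transition state costs each partner something. The electronic distortion energy of partner B at B3LYP-D3(BJ)/def2-SVP in the gas phase, 7.5 kcal/mol, is smaller than that of partner A, 21.5 kcal/mol. The distorted partners then meet with an electronic interaction energy of -19.1 kcal/mol between the two distorted partners at the transition state at B3LYP-D3(BJ)/def2-SVP in the gas phase.

The geometry comes next, and with it the electronic structure of the saddle point. Charges are IAO charges and bond orders are Wiberg bond orders in the IAO basis, at B3LYP-D3(BJ)/def2-SVP. The optimised structure has N3-C9 measuring 2.25 Å at the transition state. The forecast of 2.30 Å for N3-C9 turned out 0.05 Å too long, which counts as a hit. The other new bond appears as N7-C6 measuring 2.11 Å. The forecast of 2.15 Å for N7-C6 turned out 0.04 Å too long, which counts as a hit. For comparison, the calculation has N3-C9 measuring 1.48 Å at the product end of the path and N7-C6 measuring 1.49 Å.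

The bond orders of the new contacts are N3-C9 with a bond order of 0.27 at the transition state and N7-C6 with a bond order of 0.36. Inside the two partners the same structure has N3-N8 with a bond order of 1.39, C9-C6 with a bond order of 1.52 and N8-N7 with a bond order of 2.09. Between the partners, partner A has taken up 0.13 e of charge at the transition state, and partner B has given up 0.13 e of charge at the transition state.

Now the progress of the two new bonds. N3-C9 stands at 29% of its change in bond order at the transition state, and N7-C6 stands at 37% of its change in bond order. On average the two forming bonds stand at 33% of their change in bond order. The blind forecast that the transition state would be central does not hold: the transition state is early.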